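Start with what you can read off the drawing: `COC(=O)C[C:2]#[N+:7][S-:9].c1cncc([C:6]#[CH:3])c1>>COC(=O)C[c:2]1[n:7][s:9][c:6](-c2cccnc2)[cH:3]1`. Look at the left-hand molecule. C2 carries a methylene group, and that methylene group carries a methyl ester, so the ester carbonyl carbon stands one carbon removed from C2. On the other side of C2 lies N7, and beyond N7 lies S9. What about the right-hand partner? Its C6 is bonded straight to a pyridine ring, at the ring carbon meta to the ring nitrogen, and its C3 bears one hydrogen: this is a terminal alkyne.

The step drawn here, read from left to right, is a 1,3-dipolar cycloaddition of a nitrile sulfide to an alkyne.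

What are the charges as drawn? N7 carries a formal positive charge and S9 a formal negative charge, and C2 is joined to N7 by a triple bond. The chain C2, N7, S9 has three atoms, and its two ends are C2 and S9. C3 and C6 are joined by a triple bond as well. Which bonds must form? Two: C2-C3 forms, and S9-C6 forms. Note which end meets which: the carbon end of the chain, C2, meets the hydrogen-bearing alkyne carbon C3, and the sulfur end, S9, meets C6, the carbon with the pyridine ring. Does anything break? No atom leaves either molecule. C2-N7 and C3-C6 are triple bonds on the left and ring bonds on the right. What is new on the right is a neutral five-membered ring of C2, N7, S9, C6 and C3, in which C2 bears the methylene ester arm, C6 bears the pyridine ring and C3 bears its hydrogen.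

Gas phase, electronic energies, barriers from the separated molecules; the geometries come from B3LYP-D3(BJ)/def2-SVP. This step's barrier is 11.6 kcal/mol at B3LYP/def2-SVP and 4.1 kcal/mol at B3LYP-D3(BJ)/def2-SVP: it moves by -7.5 kcal/mol. Of its class 298 steps are computed alike: for them that move has a median of -8.1 kcal/mol, and eight of ten lie between -10.0 kcal/mol and -6.1 kcal/mol: this step lies inside that span. The barrier at B3LYP/def2-SVP with the class's median added came within 2.0 kcal/mol of the barrier at B3LYP-D3(BJ)/def2-SVP in eight of ten or more of these steps: allow for as much on a next step of the class. For this step the sum is 3.5 kcal/mol and the barrier at B3LYP-D3(BJ)/def2-SVP 4.1 kcal/mol: 0.6 kcal/mol apart, within the allowance.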